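`C/[C:5](=[N:2]\C1CC1)[N-:7][N+:1]#[C:3]C1CC1`

What does exchanging the group on C3 do to a ring closure whose one newly drawn bond ends on that same carbon?

The cyclopropyl member runs as `C/[C:5](=[N:2]\C1CC1)[N-:7][N+:1]#[C:3]C1CC1>>C[c:5]1[n:2](C2CC2)[c:3](C2CC2)[n:1][n:7]1`, and the dimethoxymethyl member runs as `COC(OC)[C:3]#[N+:1][N-:7]/[C:5](C)=[N:2]/C1CC1>>COC(OC)[c:3]1[n:1][n:7][c:5](C)[n:2]1C1CC1`. Each reactant is an open chain. C5 carries a methyl group, is double-bonded to N2 and single-bonded to the negatively charged N7, and N7 is joined to the positively charged N1, which is triple-bonded to C3. N2 carries a cyclopropyl ring in both members. In this step C3-N2 forms. The product of each member holds a five-membered ring of three nitrogens and two carbons. As drawn in that ring, C5-N2 drops to a single bond, N7-C5 rises to a double bond and C3-N1 drops to a double bond.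

The one thing that differs is the group on C3: a cyclopropyl ring in one member, a dimethoxymethyl group in the other. It sits directly on an atom that gains a bond. Three questions are open. Does the barrier to closure respond to this exchange? Does the new bond stand at a different stage at the transition state? Does the step end at a different energy?

For the energies, the level is ωB97M-V/def2-TZVP//B3LYP-D3(BJ)/def2-SVP in the gas phase, the energies are given in electronic energy and a barrier is counted from the reactant at its lowest located minimum, unless something else is named. On the barrier, going from the cyclopropyl member to the dimethoxymethyl member raises the barrier in electronic energy above the reactant at its lowest located minimum at ωB97M-V/def2-TZVP//B3LYP-D3(BJ)/def2-SVP in the gas phase by 1.7 kcal/mol, from 2.8 kcal/mol to 4.5 kcal/mol.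

The place to look next is the saddle point of each member, beginning with C3-N2, the bond that ends on the carbon bearing the exchanged group. For the progress of a bond, the bond orders are of Wiberg's kind, in the IAO basis, at B3LYP-D3(BJ)/def2-SVP. As to the position on the path, the transition state is early in both members. For C3-N2 itself, the two members are about the same in the C3-N2 distance and the share of its change in bond order that C3-N2 has made, all at the transition state.

The path ends at the closed ring, with the exchanged group still on C3. Where does each member end? The reaction energy in electronic energy between the reactant and the product, each at its lowest located minimum at ωB97M-V/def2-TZVP//B3LYP-D3(BJ)/def2-SVP in the gas phase for the dimethoxymethyl member, -66.8 kcal/mol, is lower than that for the cyclopropyl member, -63.2 kcal/mol.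

How far does the difference in barrier hang on the method? The barrier in electronic energy above the reactant at its lowest located minimum at B3LYP-D3(BJ)/def2-SVP in the gas phase for the dimethoxymethyl member, 5.9 kcal/mol, is higher than that for the cyclopropyl member, 4.5 kcal/mol.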